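A: Start with the groups, as drawn in `C[C:2]#[N+:7][C-:3](C1CCCC1)[C:4](C)=[O:6]>>C[c:2]1[n:7][c:3](C2CCCC2)[c:4](C)[o:6]1`. C2 carries a methyl group and is joined to N7 by a triple bond, and N7 bears the formal positive charge. C3, the neighbour of N7 on the other side, carries the cyclopentyl ring and the formal negative charge. C4, attached to C3, carries a second methyl group and the carbonyl oxygen O6.

B: Which bond is new, and what does it do to the skeleton?

A: C2-O6 forms, and a ring closes. O6 then bridges C2 and C4, with N7 and C3 as the other ring atoms. The product has five atoms in its oxazole ring. C4-O6 drops to a single bond, C2-N7 drops from a triple to a double bond, and C3-C4 gains double-bond character. The methyl groups and the cyclopentyl ring stay on the atoms that carried them.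

B: So what do we call the step?

A: The step drawn here, read from left to right, is a ring closure of a C-acyl nitrile ylide to an oxazole.

B: Where do the structures come from?

A: The saddle point and the minima on both sides were optimised at B3LYP-D3(BJ)/def2-SVP. Every other level here is a single point on those geometries.

B: Then two questions are open. How high is the barrier to this ring closure, and how far does the number differ from level to level?

A: What follows is electronic energy at B3LYP-D3(BJ)/def2-SVP in the gas phase wherever nothing else is named, with each barrier counted from the reactant at its lowest located minimum. The closure of the ring costs a barrier of 4.5 kcal/mol in electronic energy above the reactant at its lowest located minimum at B3LYP-D3(BJ)/def2-SVP in the gas phase.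

B: And the single points, one level at a time?

A: For the same saddle point, the calculation gives a barrier of 3.1 kcal/mol in electronic energy above the reactant at its lowest located minimum at B3LYP/6-31G(d)//B3LYP-D3(BJ)/def2-SVP in the gas phase. Next comes a barrier of 5.3 kcal/mol in electronic energy above the reactant at its lowest located minimum at M06-2X/6-31G(d)//B3LYP-D3(BJ)/def2-SVP in the gas phase. The last entry for this ring closure is a barrier of 5.2 kcal/mol in electronic energy above the reactant at its lowest located minimum at M06-2X/6-311+G(d,p)//B3LYP-D3(BJ)/def2-SVP in the gas phase.

B: What about the whole step, from the ylide to the oxazole?

A: Here the step carries a reaction energy of -42.0 kcal/mol in electronic energy between the separate, relaxed molecules of the two sides at B3LYP-D3(BJ)/def2-SVP in the gas phase. The single points give a reaction energy of -45.4 kcal/mol in electronic energy between the separate, relaxed molecules of the two sides at B3LYP/6-31G(d)//B3LYP-D3(BJ)/def2-SVP in the gas phase. Then there is a reaction energy of -51.3 kcal/mol in electronic energy between the separate, relaxed molecules of the two sides at M06-2X/6-31G(d)//B3LYP-D3(BJ)/def2-SVP in the gas phase. The final value for the step is a reaction energy of -47.9 kcal/mol in electronic energy between the separate, relaxed molecules of the two sides at M06-2X/6-311+G(d,p)//B3LYP-D3(BJ)/def2-SVP in the gas phase.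

B: Back to the barrier. How does each single point stand against the level of the geometry, in the same order?

A: Set against B3LYP-D3(BJ)/def2-SVP, B3LYP/6-31G(d)//B3LYP-D3(BJ)/def2-SVP lowers the barrier, counted from the reactant at its lowest located minimum, by 1.4 kcal/mol, both in electronic energy in the gas phase.

B: And the next one?

A: Set against B3LYP-D3(BJ)/def2-SVP, M06-2X/6-31G(d)//B3LYP-D3(BJ)/def2-SVP moves the barrier, counted from the reactant at its lowest located minimum, by 0.8 kcal/mol, which counts as about the same, both in electronic energy in the gas phase.

B: That leaves one level.

A: Set against B3LYP-D3(BJ)/def2-SVP, M06-2X/6-311+G(d,p)//B3LYP-D3(BJ)/def2-SVP moves the barrier, counted from the reactant at its lowest located minimum, by 0.7 kcal/mol, which counts as about the same, both in electronic energy in the gas phase.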